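`c1coc([C:4](=[O:6])[SiH3:2])n1>>c1coc([C:4][O:6][SiH3:2])n1`

`COc1ccc([C:4](=[O:6])[SiH3:2])cc1>>COc1ccc([C:4][O:6][SiH3:2])cc1`

The pair shown is made of two reactions of a single class: each time, from left to right as drawn, a 1,2-shift of silicon from carbon to oxygen in an acylsilane.

Only the group on C4 differs between the two drawings: a five-membered oxazol-2-yl ring in the oxazol-2-yl member, a six-membered 4-methoxyphenyl ring in the 4-methoxyphenyl member. The left-hand side of each reaction is an acylsilane: C4 carries that group, a double bond to O6 and a silyl group through Si2. The right-hand side is an isomer in which O6 is bonded to both C4 and Si2, and C4 has two neighbours, the group and O6. Both members make the same changes across the arrow. The Si2-O6 bond is new on the right-hand side. The Si2-C4 bond is gone. C4-O6 drops to a single bond. The changed group sits directly on C4, an atom whose bonds change, on both sides of each reaction. In the oxazol-2-yl member, C4 is attached to the ring carbon between the ring oxygen and the ring nitrogen. In the 4-methoxyphenyl member, C4 is attached to a carbon of the benzene ring, and the methoxy group stands on the ring carbon opposite that one.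

Reactants and products keep the structures optimised at B3LYP-D3(BJ)/def2-SVP, where their harmonic frequencies are computed as well; one definition serves both members: right-hand side less left-hand side, taken between the reactant and the product, each at its lowest located minimum; what is compared throughout is the reaction energy at B3LYP-D3(BJ)/def2-SVP in the gas phase; two reaction energies within 1.0 kcal/mol of each other are too close to call; otherwise the more negative one is named as the lower; in the free energies the temperature is 298.15 K and each molecule is an ideal gas at 1 atm.

Taken in electronic energy, the reaction energy is 34.6 kcal/mol in the oxazol-2-yl member's case and 32.1 kcal/mol in the 4-methoxyphenyl member's; the two differ by 2.5 kcal/mol, with the 4-methoxyphenyl member the lower.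

For the reaction energy in free energy the calculation returns 34.0 kcal/mol for the oxazol-2-yl member and 32.2 kcal/mol for the 4-methoxyphenyl member: the 4-methoxyphenyl member is lower in reaction energy by 1.8 kcal/mol.

The difference, the 4-methoxyphenyl member's reaction energy less the oxazol-2-yl member's, is itself a reaction energy: that of a formal exchange, the 4-methoxyphenyl member's reaction run forwards and the oxazol-2-yl member's run backwards.

The oxazol-2-yl member's reaction energy shifts by -0.6 kcal/mol between electronic energy and free energy; the 4-methoxyphenyl member's shifts by +0.1 kcal/mol; with its sign, the difference is -2.5 kcal/mol before and -1.8 kcal/mol after the change, 0.7 kcal/mol apart.

The count for this class covers 98 pairs built from 80 reactions: by size, reaction energies shift by 0.8 kcal/mol in the median and differences change by 0.4 kcal/mol; eight in ten differences change by no more than 0.6 kcal/mol; of 47 pairs with a lower member in electronic energy, that member is still the lower in free energy in 41, the other one in none, and the call is too close in 6; this pair is one of the pairs counted for the class.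

If a pair is a new one of this class, estimate the difference in free energy by the one in electronic energy; eight times out of ten the two lie within 0.6 kcal/mol; the ranking is kept in 41 of 47 ranked pairs; one reaction energy alone shifts by 0.8 kcal/mol in the median, at least double the 0.4 kcal/mol of a difference; the counts compare one setting with the other and give no verdict on the harmonic treatment.

For this pair the rule is off by 0.7 kcal/mol, a miss outside the 0.6 kcal/mol that covers eight pairs in ten; and the 4-methoxyphenyl member keeps the lower reaction energy from electronic energy to free energy.

How often such an estimate holds was counted on some computed cases of the class; for further cases it may hold less often.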